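Bonds to make and break, by label: in `C[C:4](C)=[O+:5][O-:2].Fc1ccccc1C[NH2:1]>>C[C:4](C)([O:5][OH:2])[NH:1]Cc1ccccc1F`, C4-N1 and O2-H1 are new and N1-H1 is lost. The step drawn here, read from left to right, is an addition of an N-H bond across a carbonyl oxide.

Two molecules stand on the left. The carbonyl oxide `C[C:4](C)=[O+:5][O-:2]` has C4 carrying two methyl groups and a double bond to O5; O5 has a formal plus charge and a single bond to O2, which has a formal minus charge. The amine `[NH2:1]Cc1ccccc1F` is a benzene ring with a fluorine on one carbon and a methylene group on the neighbouring carbon. That methylene carries N1 with its two hydrogens, one of them H1. One molecule stands on the right, `C[C:4](C)([NH:1]Cc1ccccc1F)[O:5][OH:2]`. C4 now has four single bonds: two to the methyl groups, one to O5 and the new one to N1. C4-O5 drops to a single bond, and the formal charges on O5 and O2 are gone. H1 passes from N1 to O2, and O2 with O5 makes up a hydroperoxide group on C4. N1 now carries one hydrogen, the methylene group and C4.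

Each reaction energy is taken between the separate, relaxed molecules of the two sides; one set of geometries, optimised at B3LYP-D3(BJ)/def2-SVP, serves both levels; the energies are electronic, in the gas phase. For this step the calculation gives a reaction energy of -37.8 kcal/mol at B3LYP/def2-SVP and of -44.5 kcal/mol at B3LYP-D3(BJ)/def2-SVP, a shift of -6.7 kcal/mol. Over 41 counted steps of this class, shifts run from -8.6 kcal/mol to -5.0 kcal/mol in eight cases of ten, with a median of -6.8 kcal/mol; this step is not among those counted; it lies inside that span. Given a further step of the class, the estimate of the reaction energy at B3LYP-D3(BJ)/def2-SVP is the value at B3LYP/def2-SVP less 6.8 kcal/mol, with a margin of 1.8 kcal/mol, that span's farthest reach from its median; what the margin covers is the shift's spread among the counted steps, not the error of either level. For this step the rule yields -37.8 kcal/mol less 6.8 kcal/mol, that is -44.6 kcal/mol; the calculation at B3LYP-D3(BJ)/def2-SVP has -44.5 kcal/mol, 0.1 kcal/mol away, inside the margin; taken over unchanged, the value at B3LYP/def2-SVP would lie 6.7 kcal/mol from the one at B3LYP-D3(BJ)/def2-SVP.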